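`[H]/[O+:8]=[C-:1]\[C:7](N)(C=C)[C:3]#C`

Two bonds have to be dealt with: C1-C3 forms and C7-C3 breaks. The starting structure is `[H]/[O+:8]=[C-:1]\[C:7](N)(C=C)[C:3]#C`, the product is `C#[C:3]/[C:1]([OH:8])=[C:7](\N)C=C`. In the reactant C7 carries four substituents: the amino group, the vinyl group, the ethynyl group through C3, and C1. C1 in turn is bonded to C7 and to O8, and O8 bears a hydrogen. As drawn, C1 has a formal negative charge and O8 a formal positive one. In the product the ethynyl group sits on C1, O8 is a plain hydroxyl oxygen, and the charges are gone. As drawn, C1-O8 drops to a single bond and C1-C7 rises to a double bond. The ethynyl carbon C3 therefore moves from one carbon to its neighbour, and C1, C7 and C3 make up the ring of three atoms at the transition state.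

What has to be known before this shift can be judged? Where do the atoms stand at the start of the stretch in which the bonds change, and what is the energy there? How high is the barrier, and where does the transition state lie? Do the making and the breaking go together or one after the other? And where do the atoms stand at the end of the stretch?

Two conventions are needed before any number. On energies: unless something else is named, an energy here is an electronic energy at B3LYP-D3(BJ)/def2-SVP in the gas phase, and a barrier is counted from the minimum at the reactant end of the path. On bonding: the bond orders are of Wiberg's kind, in the IAO basis.

The thing to look at near the reactant end is the distance from C3 to each of its two partners. In the calculation, at 2% of the stretch of the path in which the bonds change the electronic energy at B3LYP-D3(BJ)/def2-SVP in the gas phase is 5.0 kcal/mol above the minimum at the reactant end of the path, with C1-C3 at 2.10 Å (bond order 0.12), C7-C3 at 1.48 Å (0.96).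

The next question is the height of the climb. The computed path has a barrier of 17.0 kcal/mol in electronic energy above the minimum at the reactant end of the path at B3LYP-D3(BJ)/def2-SVP in the gas phase. A sceptic asks for a second opinion on the same geometries, and that opinion is a barrier of 21.2 kcal/mol in electronic energy above the minimum at the reactant end of the path at ωB97M-V/def2-TZVP//B3LYP-D3(BJ)/def2-SVP in the gas phase.

Where on the stretch is this top? According to the computed path, the transition state comes at 40% of the stretch of the path in which the bonds change.

Now the sequence of the two events at C3. As for that, along the path C7-C3 lags behind C1-C3.

What remains is the product end, where the same two distances from C3 are the thing to inspect, along with the energy. There, at 96% of the stretch of the path in which the bonds change the electronic energy at B3LYP-D3(BJ)/def2-SVP in the gas phase is 6.6 kcal/mol below the minimum at the reactant end of the path, with C1-C3 at 1.43 Å (bond order 1.12), C7-C3 at 2.04 Å (0.14).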